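`O=c1o[cH:3][cH:7][cH:9][cH:5]1.C/[CH:1]=[CH:6]/C(F)(F)F`

Look at C5-C6 and C3-C1: which bonds have to be made and which broken in `O=c1o[cH:3][cH:7][cH:9][cH:5]1.C/[CH:1]=[CH:6]/C(F)(F)F>>C[C@@H:1]1[C@@H:3]2OC(=O)[C@@H:5]([CH:9]=[CH:7]2)[C@H:6]1C(F)(F)F`? The step drawn here, read from left to right, is a Diels-Alder reaction of a 2-pyrone with an alkene. What do you have on the left? The pyrone is a six-membered ring of five carbons and one oxygen, and that ring oxygen is bonded to a carbonyl carbon. Its partner is an open chain of four carbons, with the double bond C6-C1 in the middle, a methyl group on C1 and a trifluoromethyl group on C6, the two groups trans as drawn. Which bonds are new? C5-C6 forms and C3-C1 forms, and none breaks outright. C7-C3 drops to a single bond, C5-C9 drops to a single bond, C6-C1 drops to a single bond, and C9-C7 rises to a double bond. What sits at the reacting atoms? C3 bears the ring oxygen and C5 the carbonyl carbon, and each of C1, C3, C5 and C6 carries one hydrogen. On the right stands a bicyclic lactone with three bridges of two atoms each. C3 and C5 are its bridgeheads, and the bridges are C7 and C9, then C1 and C6, then the ring oxygen and the carbonyl carbon.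

All energies are electronic energies in the gas phase; the geometries come from B3LYP-D3(BJ)/def2-SVP and stay the same at both levels; by reaction energy is meant the difference between the separate, relaxed molecules of the two sides. This step's reaction energy reads -17.1 kcal/mol at B3LYP/def2-SVP and -27.2 kcal/mol at B3LYP-D3(BJ)/def2-SVP: a shift of -10.1 kcal/mol. Within the class, over 317 counted steps, the shift has a median of -10.4 kcal/mol, eight of ten from -12.2 kcal/mol to -8.8 kcal/mol; this step is among those counted and lies inside that span. For a further step of this class, the class's rule gives that step's reaction energy at B3LYP-D3(BJ)/def2-SVP as the one at B3LYP/def2-SVP less 10.4 kcal/mol; 1.8 kcal/mol is the margin (how far that span reaches from its median); such a margin covers the move from one level to the other and says nothing of the error left at the second. Applied to this step, the rule turns -17.1 kcal/mol into -27.5 kcal/mol (less 10.4 kcal/mol); at B3LYP-D3(BJ)/def2-SVP the calculation gives -27.2 kcal/mol; the two values lie 0.3 kcal/mol apart, inside the margin.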